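`C[S@@:2](=[O:1])[CH2:5][CH2:8]CC#N`

The bonds on this board are H8-O1, which forms, and H8-C8 and C5-S2, which break, in the reaction `C[S@@:2](=[O:1])[CH2:5][CH2:8]CC#N>>C[S:2][OH:1].N#CC[CH:8]=[CH2:5]`. As drawn, from left to right, this step is a sulfoxide syn elimination.

Let us read the left side slowly. S2 carries a methyl group, the oxygen O1 and the methylene carbon C5. C5 is bonded to C8, and C8 bears H8 and the arm that ends in the cyano group. That cyano group stands unchanged on both sides of the arrow. On the right we find two molecules. One holds S2 with its methyl group and O1; there S2-O1 drops to a single bond, and O1 now carries the former H8. The other holds C5 and C8, and there C8-C5 rises to a double bond. So H8 has to pass from C8 to O1, and S2 has to part from C5. Only one molecule stands on the left of the arrow, so every atom that moves belongs to it.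

Two conventions go on the board. Energies are given in electronic energy at B3LYP-D3(BJ)/def2-SVP in the gas phase, unless something else is named, and a barrier is counted from the minimum at the reactant end of the path. We also note that by bond order is meant the Wiberg bond order in the IAO basis.

We walk from the reactant end, and the summit is what we want to place. Where does the transition state lie? The transition state lies at 49% of the stretch of the path in which the bonds change. We look at H8-O1, H8-C8 and C5-S2 at that saddle point. At 49% of the stretch of the path in which the bonds change the electronic energy at B3LYP-D3(BJ)/def2-SVP in the gas phase is 20.7 kcal/mol above the minimum at the reactant end of the path, with H8-O1 at 1.25 Å (bond order 0.44), H8-C8 at 1.36 Å (0.45), C5-S2 at 2.40 Å (0.44). For the climb we write down a 20.7 kcal/mol barrier in electronic energy above the minimum at the reactant end of the path at B3LYP-D3(BJ)/def2-SVP in the gas phase. Right beside it we write a 33.9 kcal/mol barrier in electronic energy above the minimum at the reactant end of the path at ωB97M-V/def2-TZVP//B3LYP-D3(BJ)/def2-SVP in the gas phase.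

H8 is the atom shared by two of our bonds. Do H8-C8 and H8-O1 change together or one after the other? Along the path H8-C8 and H8-O1 change together. And how do those two stand at the transition state? H8-C8 and H8-O1 are about equally far along at the transition state. How far have all three bonds come there? The three forming and breaking bonds have made 51% of their change in bond order at the transition state, on average: by that measure (under 40% early, over 60% late) it is central; where it lies on the way, in per cent of the stretch, is another measure. Where along the stretch does C5-S2 reach its midpoint? C5-S2 is half changed at 50% of the stretch of the path in which the bonds change.

We walk on towards the product end. H8 and O1 are the atoms to watch, with C5 and S2 beside them. At 96% of the stretch of the path in which the bonds change the electronic energy at B3LYP-D3(BJ)/def2-SVP in the gas phase is 6.9 kcal/mol above the minimum at the reactant end of the path, with H8-O1 at 0.98 Å (bond order 0.80), H8-C8 at 1.95 Å (0.06), C5-S2 at 2.80 Å (0.10). The point at 96% of that stretch is not the path's end: its energy stands 4.1 kcal/mol above the minimum at the product end of the path. The step has a reaction energy in electronic energy between the minima at the two ends of the path at B3LYP-D3(BJ)/def2-SVP in the gas phase that comes to 2.8 kcal/mol. The def2-SVP basis is too small for the bonds of oxidised sulfur. On the same geometries the more reliable ωB97M-V/def2-TZVP gives this step a reaction energy of +12.8 kcal/mol.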